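Question: what does the step `C[C@:3]12[CH:7]=[CH:6][C@H:1]([O:5][C:11]1=O)[C:2](c1cccs1)=[CH:4]2>>C[c:3]1[cH:7][cH:6][cH:1][c:2](-c2cccs2)[cH:4]1.O=[C:11]=[O:5]` do to its atoms and bonds, and what does the calculation give for it?

A methyl group sits on C3, and a thiophene ring sits on C2, bonded through the carbon next to its sulfur. C1, the neighbour of C2, bears one hydrogen and O5. C11 is the carbonyl carbon of an ester group: it carries a doubly bonded oxygen and joins C3 to O5. As drawn, from left to right, this step is a retro-Diels-Alder loss of carbon dioxide from the bicyclic adduct of a 2-pyrone and an alkyne.

The reactant holds a six-membered carbon ring. Its atoms run C3, C7, C6, C1, C2, C4, with C7-C6 and C4-C2 drawn double. The ester group O5-C11 bridges that ring from C1 to C3, and these two bridgehead atoms are drawn as stereocentres. The product side has no stereocentre and holds two molecules. One is `C[c:3]1[cH:7][cH:6][cH:1][c:2](-c2cccs2)[cH:4]1`, a benzene ring that carries the methyl group on C3 and the thiophene ring on C2, with C4 between these two carbons. The other is `O=[C:11]=[O:5]`, carbon dioxide, made up of C11, O5 and the doubly bonded oxygen of the ester group.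

Two bonds break: C3-C11 and C1-O5. No pair of atoms is newly bonded on the product side. O5-C11, a single bond in the reactant, rises to a double bond. C7-C6 and C4-C2, drawn double in the reactant, and C3-C7, C3-C4, C6-C1 and C1-C2, drawn single there, are bonds of the benzene ring in the product.

Reaction energies are differences between the separate, relaxed molecules of the two sides; only the level of the energy changes: the geometries are those of B3LYP-D3(BJ)/def2-SVP; electronic energies in the gas phase are used throughout. This step's reaction energy is -45.8 kcal/mol at B3LYP-D3(BJ)/def2-SVP and -51.2 kcal/mol at B3LYP-D3(BJ)/def2-TZVP; the shift is -5.4 kcal/mol. Among the 367 steps counted for this class, the median shift is -5.2 kcal/mol and eight of ten fall between -6.1 kcal/mol and -4.8 kcal/mol; this step, one of those counted, lies inside that span. Given a further step of the class, its reaction energy at B3LYP-D3(BJ)/def2-SVP less 5.2 kcal/mol stands for the one at B3LYP-D3(BJ)/def2-TZVP, usually to within 0.9 kcal/mol, that span's farthest reach from its median; it is the shift's spread that the margin measures: how near either level comes to the true value is another matter. On this step: -45.8 kcal/mol less 5.2 kcal/mol gives -51.0 kcal/mol, where B3LYP-D3(BJ)/def2-TZVP gives -51.2 kcal/mol, 0.2 kcal/mol away, inside the margin.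

How often such an estimate holds was counted on some computed cases of the class; for further cases it may hold less often.

This step's reaction energy is better taken from ωB97M-V/def2-TZVP, which on the same geometries gives -42.2 kcal/mol.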